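At the reactant end of the path, before any bond has started to change, the step stands as `C[C:9]#[N+:7][C-:6](c1c(F)c(F)c(F)c(F)c1F)[CH:1]=[CH2:2]>>C[C:9]1=[N:7][C:6](c2c(F)c(F)c(F)c(F)c2F)=[CH:1][CH2:2]1`. As drawn, from left to right, this step is a 1,5-electrocyclisation of a C-vinyl nitrile ylide.

Take the left side atom by atom. The open chain runs from the methyl group through C9, N7 and C6 to C1 and C2. C9 carries the methyl group and is triply bonded to N7. N7 has a formal plus charge and carries nothing beyond its two chain neighbours, C9 and C6. C6 has a formal minus charge and is the branch point of the molecule: it is bonded to N7, to C1 and to a pentafluorophenyl group, a benzene ring with fluorine on all five free positions, so both ring positions next to the attachment carry fluorine. C1 and C2 make up a vinyl group on C6. C1 carries one hydrogen and is doubly bonded to C2, and C2 is a methylene end with two hydrogens.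

Now the right side. It is a ring of five atoms, one nitrogen and four carbons, and it carries no formal charges. Going round it, the order is C9, N7, C6, C1, C2 and back to C9.

To get from one side to the other, the two ends of the chain have to join, and C9-C2 forms. That is the one new bond. Nothing comes apart as drawn, and the other changes are changes of bond order. C9-N7 goes from a triple to a double bond. C6-C1 rises to a double bond. C1-C2 drops to a single bond. N7 and C6 are joined by a single line on both sides. No hydrogen moves and no atom leaves, so the two sides are isomers.

Every group stays on its atom: the methyl group on C9, the pentafluorophenyl group on C6, the hydrogen on C1. The new bond runs between C9, which bears the methyl group, and C2, which bears two hydrogens, and the pentafluorophenyl group stands on C6, the ring atom between N7 and C1.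

Energies are electronic, at B3LYP-D3(BJ)/def2-SVP in the gas phase, counted from the minimum at the reactant end of the path; how far a bond has come means the share made of its change in Wiberg bond order between the path's two ends. The step has a barrier of 11.3 kcal/mol and a reaction energy of -41.8 kcal/mol. At the saddle point C9-C2 measures 2.41 Å (bond order 0.31). The 66 steps of its class, computed alike, have a median of 25% for how far the forming bond has come at the saddle point, and eight of ten lie between 24% and 25%; here it is 25%: this step lies at the upper edge of that span, within a point of its end. Of these steps the half with a reaction energy of -42.9 kcal/mol or under has its saddle points at a median of 24%, the other half at 25%: within a point of each other: in this class the two halves do not part; this step is of the less downhill half. Three classes computed alike, in the order of their median reaction energies, each with that median and with the median of how far the bonds have come at its saddle points: this step's own class, 66 steps: -42.9 kcal/mol, 25%; 68 steps of the kind a [2+2] cycloaddition of two ketenes to a cyclobutane-1,3-dione: -27.8 kcal/mol, 39%; 54 steps of the kind a loss of dinitrogen from a diazirine to a carbene: +2.2 kcal/mol, 37%. Eight of ten or more of the steps of this step's class keep within one point of its median; allow for as much on a next step of the class. This step's reaction energy is better taken from ωB97M-V/def2-TZVP, which on the same geometries gives -51.9 kcal/mol. At ωB97M-V/def2-TZVP the median reaction energy for this step's class would be about -51 kcal/mol in place of -42.9 kcal/mol. At ωB97M-V/def2-TZVP the median reaction energy for the loss of dinitrogen from a diazirine to a carbene would be about -3 kcal/mol in place of +2.2 kcal/mol, so over half of the steps counted for it are downhill, not uphill.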